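How much of the new ring bond exists at the transition state of this ring closure? The reaction as drawn is `COC[C:6]#[N+:9][CH-:7]/[C:1](C)=[N:5]/C1CC1>>COC[c:6]1[n:9][cH:7][c:1](C)[n:5]1C1CC1`. The step drawn here, read from left to right, is a ring closure of a C-imidoyl nitrile ylide to an imidazole.

The open chain runs from C6, which carries the methoxymethyl group, through N9 and C7 to C1, which carries a methyl group, and ends at N5, which carries the cyclopropyl group. C6 and N9 share a triple bond. N9 bears the formal positive charge, and C7, with its one hydrogen, bears the formal negative charge. C1 and N5 share a double bond. The bond that has to form is C6-N5, which joins the two ends of the chain, and no bond breaks. The imidazole of the product is a ring of five atoms. Its ring atoms are C6, N9, C7, C1 and N5. As drawn, C7-C1 rises to a double bond and C1-N5 drops to a single bond, while C6-N9 drops to a double bond of the ring.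

Three questions are open. How close have C6 and N5 come at the transition state? Has the bonding along the chain begun to shift there? Does charge move between the two ends of the chain on the way up?

Throughout, bond orders are Wiberg bond orders in the IAO basis and charges are IAO charges, at B3LYP-D3(BJ)/def2-SVP. The optimised saddle point has C6-N5 measuring 2.54 Å at the transition state, and the closed ring has C6-N5 measuring 1.39 Å at the product end of the path. The saddle point also shows a C6-N5 bond order of 0.19 at the transition state, and C6-N5 has made 11% of its change in bond order. Along the path, the saddle point is early. The chain bonds of the same structure show a C1-N5 bond order of 1.68 at the transition state, a C7-C1 bond order of 1.15 and a C6-N9 bond order of 2.01.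

Now the charges on the two atoms that join. The nitrogen end has -0.32 e on N5 at the reactant end of the path, and then -0.32 e on N5 at the transition state. The carbon end has -0.02 e on C6 at the reactant end of the path, and then 0.04 e on C6 at the transition state.

What remains is the energy: how high is the climb to this structure, and where does the step end? For what comes next, unless the sentence names something else, read every energy as electronic energy at ωB97M-V/def2-TZVP on geometries from B3LYP-D3(BJ)/def2-SVP in the gas phase and every barrier as measured from the reactant at its lowest located minimum. The climb comes out as a 1.6 kcal/mol barrier in electronic energy above the reactant at its lowest located minimum at ωB97M-V/def2-TZVP//B3LYP-D3(BJ)/def2-SVP in the gas phase. The step ends with a -64.6 kcal/mol reaction energy in electronic energy between the reactant and the product, each at its lowest located minimum at ωB97M-V/def2-TZVP//B3LYP-D3(BJ)/def2-SVP in the gas phase.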